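Begin at the reactant end of the path, before any bond has started to change. Two molecules stand side by side there, and the step runs `CC(C)[CH:7]=[C:1]=O.COC(=O)OC[CH:2]=[O:9]>>COC(=O)OC[C@H:2]1[C@H:7](C(C)C)[C:1](=O)[O:9]1`. As drawn, from left to right, this step is a [2+2] cycloaddition of a ketene with a carbonyl compound to a beta-lactone.

What do you have on the left? One molecule is a ketene. Its two cumulated double bonds run from C7 through C1 to an oxygen atom that carries no label. C1 bears only that oxygen and C7. C7 bears one hydrogen and an isopropyl group.

The other molecule is an aldehyde. Its carbonyl carbon C2 carries one hydrogen and is double-bonded to O9. Next to C2 stands a methylene group, and that methylene carries the oxygen of a methyl carbonate group. So the carbonate is attached one atom away from C2, on the methylene carbon, and its own carbonyl group takes no part in the bond changes of this step.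

Which bonds change? Two bonds form. C7-C2 is a new bond, from the ketene carbon with the isopropyl group to the aldehyde carbon. C1-O9 is a new bond, from the central ketene carbon to the aldehyde oxygen. Nothing breaks outright in this step. What gives way is a pair of double bonds: C7-C1 drops to a single bond, and C2-O9 drops to a single bond. The unlabelled oxygen on C1 is drawn as a carbonyl oxygen on both sides of the arrow.

And what stands on the right? Follow the atoms round: C2 to C7, C7 to C1, C1 to O9, and O9 back to C2. That is a four-membered ring of three carbons and one oxygen. C1 is now a ring carbonyl carbon with O9 beside it as the ring oxygen. C7 still carries its hydrogen and its isopropyl group. C2 still carries its hydrogen and the methylene group with the carbonate, which now hangs outside the ring. The product is drawn with a defined configuration at both C2 and C7.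

How far have C7-C2 and C1-O9 come at the saddle point, and where does that place this step among its class?

Energies are electronic, at B3LYP-D3(BJ)/def2-SVP in the gas phase, counted from the complex of the two partners; how far a bond has come means the share made of its change in Wiberg bond order between the path's two ends. The barrier comes to 22.8 kcal/mol, the reaction energy to -32.4 kcal/mol. The saddle point has C7-C2 at 2.27 Å (bond order 0.33) and C1-O9 at 1.84 Å (bond order 0.40). The 342 steps of its class, computed alike, have a median of 34% for how far the two forming bonds have come at the saddle point, and eight of ten lie between 29% and 41%; here it is 36% on the mean: this step lies inside that span. Of these steps the half with a reaction energy of -30.7 kcal/mol or under has its saddle points at a median of 32%, the other half at 36%: 4 points apart, the more downhill half the less far along, but step by step the tie is weak (a correlation of +0.33 between reaction energy and progress; under +0.50): in this class the two halves do not part clearly; this step is of the more downhill half. Three classes computed alike, in the order of their median reaction energies, each with that median and with the median of how far the bonds have come at its saddle points: 165 steps of the kind a Curtius rearrangement: -47.7 kcal/mol, 35%; this step's own class, 342 steps: -30.7 kcal/mol, 34%; 58 steps of the kind a 1,5-electrocyclisation of a vinyldiazo compound to a 3H-pyrazole: -2.4 kcal/mol, 41%. In this step's class the bonds have come within 7 points of the class's median in eight of ten or more of the steps: so much to allow for on a next step of the class. At the more reliable ωB97M-V/def2-TZVP the median reaction energy for the Curtius rearrangement would be about -56 kcal/mol in place of -47.7 kcal/mol. At ωB97M-V/def2-TZVP the median reaction energy for the 1,5-electrocyclisation of a vinyldiazo compound to a 3H-pyrazole would be about -9 kcal/mol in place of -2.4 kcal/mol.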